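Look at the two structures with me, and begin where the forecaster began. The forecaster reasoned that a three-membered ring with two exocyclic double bonds should be eager to open. It reasoned that the product should be the more stable side by a clear margin. What did that suggest about the saddle point? The forecaster thought that a step so generous in energy would put the oxygen transfer somewhat before its middle. It also thought that the ring bond would need to give way substantially before the oxygen could bridge the two carbons, and that this should push the geometry back toward balance. Its guess for the look of the transition state was therefore central.

How high would the barrier be? The forecaster pictured the hydroxyl group as a poor migrating group, one that would have to bridge two carbons while positive character builds on the carbon that it leaves. It reasoned that the methyl group on that carbon should steady such character, and that the imine nitrogen should help the carbon that receives the oxygen. To the forecaster the step would be feasible without being easy. For the two carbon-oxygen distances, the forecaster expected the breaking bond to be clearly stretched, and it expected the forming bond to be somewhat the longer of the two.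

Now read the structures yourself. The reactant is `[H]/N=[C:5]1\[C:2](=C)[C@:1]1(C)[OH:3]`, and the product is `[H]/N=[C:5](/[OH:3])[C:1](C)=[C:2]=C`. In the reactant C1, C2 and C5 make up the ring, and O3 sits on C1 beside a methyl group. Between the two drawings C5-C2 breaks, C1-O3 breaks and C5-O3 forms. C1-C2 rises to a double bond, and with the methylene group on C2 that gives an allene. The reacting atoms C1, C2, C5 and O3 form a ring of four atoms at the transition state.

What does the geometry there look like? The calculation gives C5-C2 at 1.60 Å and C1-O3 at 2.02 Å and C5-O3 at 1.77 Å at the transition state. On the two bonds to oxygen: C1-O3 at the transition state, 2.02 Å, is longer than C5-O3, 1.77 Å.

A word on terms for what comes next: by bond order is meant the Wiberg bond order in the IAO basis, by charge the IAO charge, at B3LYP-D3(BJ)/def2-SVP on the data set's geometries. The calculation gives C1-O3 with a bond order of 0.33 at the transition state and C5-O3 with a bond order of 0.42. For the ring bond it gives C5-C2 with a bond order of 0.71, and beside it stands C1-C2 with a bond order of 1.29. How far has each bond come? On the two breaking bonds: C1-O3 has made 68% of its change in bond order, and C5-C2 has made 31% of its change in bond order. On the forming bond: C5-O3 has made 38% of its change in bond order. At the transition state, C1-O3 is further along than C5-O3. The ring bond C5-C2 lags behind both, so the guess that it would give way substantially before the oxygen could bridge does not hold. On average the three forming and breaking bonds stand at 45% of their change in bond order at the transition state. And where does the charge sit? The calculation puts a charge of -0.60 e on O3 and a charge of 0.16 e on C1.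

Now you need energies, and a convention for them: unless something else is named, an energy here is an electronic energy at B3LYP-D3/TZVP in the gas phase, and a barrier is counted from the reactant as the data set optimised it on its own. Bond orders and charges are ours, at B3LYP-D3(BJ)/def2-SVP on the geometries of the RGD1 data set; the energies are that set's own, at B3LYP-D3/TZVP; the set assigned the saddle point to this reaction with a trained classifier, and it reports no path followed from it at a DFT level. The data set lists this step in the opposite direction: the side told here as the reactant is the one that it lists as the product, and the barrier told here is counted from the data set's own energies of the saddle point and of that side. For the forward step the calculation gives a barrier in electronic energy at B3LYP-D3/TZVP in the gas phase (above the reactant as the data set optimised it on its own) that comes to 66.6 kcal/mol. Between the two sides it gives a -35.6 kcal/mol reaction energy in electronic energy at B3LYP-D3/TZVP in the gas phase (between the molecules of the two sides, each as the data set optimised it on its own). The way back has a reverse barrier of 102.2 kcal/mol in electronic energy at B3LYP-D3/TZVP in the gas phase (above the product as the data set optimised it on its own).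

Take the verdicts one item at a time. On the look of the transition state: the blind forecast that the transition state would be central holds: the saddle point is central. On the breaking carbon-oxygen bond: the blind forecast of 1.88 Å for C1-O3 at the transition state came out 0.14 Å too short, which counts as a hit. On the forming one: the forecast of 1.98 Å for C5-O3 came out 0.21 Å too long. On the barrier: the blind forecast of 33.0 kcal/mol for the barrier in electronic energy at B3LYP-D3/TZVP in the gas phase (above the reactant as the data set optimised it on its own) came out 33.6 kcal/mol too low.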